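Notes to self on what "the barrier" means for one cycloaddition. Start with the drawn structures. The azide `N#CC[N:2]=[N+:8]=[N-:4]` carries a cyanomethyl group on N2, with N8 in the middle and N4 at the free end. The alkene `[CH2:9]=[C:1](C)OC` has a methoxy and a methyl group on C1, and C9 is a plain methylene end. N2-C1 forms and N4-C9 forms, and C1-C9 and N2-N8 each drop to a single bond. The product `CO[C@@]1(C)CN=NN1CC#N` is a five-membered ring.

The forecaster reasoned that the methoxy group pushes electron density onto C9 and that N4 would be the electrophilic end of the azide. It reasoned that the cyano group should bring the climb down somewhat against a plain alkyl azide. The forecaster thought that the two substituents on C1 and the lost conjugation of the enol ether would work against this. For the reaction energy it expected a clear release from trading two pi bonds for two sigma bonds, and it expected the lost conjugation to take something off.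

Convention before any energy: the level is ωB97M-V/def2-TZVP//B3LYP-D3(BJ)/def2-SVP in the gas phase and the energies are given in electronic energy, unless something else is named; a barrier is counted from the separated molecules. The saddle point then stands at an 18.1 kcal/mol barrier in electronic energy above the separated molecules at ωB97M-V/def2-TZVP//B3LYP-D3(BJ)/def2-SVP in the gas phase. The blind forecast of 18.0 kcal/mol for the barrier in electronic energy above the separated molecules at ωB97M-V/def2-TZVP//B3LYP-D3(BJ)/def2-SVP in the gas phase was 0.1 kcal/mol too low, which counts as a hit. On the energy of the whole step: the blind forecast of -27.0 kcal/mol for the reaction energy in electronic energy between the separate, relaxed molecules of the two sides at ωB97M-V/def2-TZVP//B3LYP-D3(BJ)/def2-SVP in the gas phase was 5.9 kcal/mol too high.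

Now the kinds of energy, one by one. With zero-point energy I get an 18.9 kcal/mol barrier in electronic energy with zero-point energy above the separated molecules at ωB97M-V/def2-TZVP//B3LYP-D3(BJ)/def2-SVP in the gas phase. The enthalpy version is an 18.5 kcal/mol barrier in enthalpy above the separated molecules at ωB97M-V/def2-TZVP//B3LYP-D3(BJ)/def2-SVP in the gas phase. Next in line is a 31.6 kcal/mol barrier in free energy (harmonic, 1 atm) above the separated molecules at ωB97M-V/def2-TZVP//B3LYP-D3(BJ)/def2-SVP in the gas phase. The treatment after Grimme lets each vibration's entropy lie between that of a harmonic oscillator and that of a free rotor, closer to the rotor the softer the vibration, while zero-point energy and enthalpy stay harmonic. With it the calculation has a 32.2 kcal/mol barrier in free energy (low modes after Grimme, 1 atm) above the separated molecules at ωB97M-V/def2-TZVP//B3LYP-D3(BJ)/def2-SVP in the gas phase. Changing the standard state leaves a 30.3 kcal/mol barrier in free energy (low modes after Grimme, 1 M) above the separated molecules at ωB97M-V/def2-TZVP//B3LYP-D3(BJ)/def2-SVP in the gas phase.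

Then the level of theory: on the geometries optimised at B3LYP-D3(BJ)/def2-SVP, the saddle point's and those of the minima on both sides, the barrier in electronic energy above the separated molecules in the gas phase comes to 10.7 kcal/mol at B3LYP-D3(BJ)/def2-SVP, 14.9 kcal/mol at PBE0-D3(BJ)/def2-TZVP, 16.4 kcal/mol at ωB97X-D/6-311+G(d,p), 15.1 kcal/mol at ωB97X-D/def2-SVP and 18.1 kcal/mol at ωB97M-V/def2-TZVP. Solvent models come at the end of the list: going from the gas phase to a conductor-like polarizable continuum model of acetonitrile at B3LYP-D3(BJ)/def2-SVP, in electronic energy, raises the barrier, counted from the separated molecules, by 1.8 kcal/mol. For the other acetonitrile model, going from the gas phase to the SMD (solvation model based on density) continuum model of acetonitrile at B3LYP-D3(BJ)/def2-SVP, in electronic energy, moves the barrier, counted from the separated molecules, by 0.0 kcal/mol, which counts as about the same. And for toluene, going from the gas phase to the SMD (solvation model based on density) continuum model of toluene at B3LYP-D3(BJ)/def2-SVP, in electronic energy, moves the barrier, counted from the separated molecules, by 0.9 kcal/mol, which counts as about the same.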